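`[H]/[O+:4]=[C-:3]/[CH:6](C)/[C:5](N)=C\N`

The bonds to be made and broken are C3-C5 and C5-C6: what happens at the reacting atoms, and what barrier do two kinds of calculation give, in the step `[H]/[O+:4]=[C-:3]/[CH:6](C)/[C:5](N)=C\N>>C/[CH:6]=[C:3]([OH:4])\[C:5](N)=C/N`?

The steps of one class all share one pattern of changing bonds between the same elements; in this step a carbon-carbon bond forms, a carbon-carbon bond breaks, a carbon-carbon single bond becomes a double bond and a carbon-oxygen double bond becomes a single bond; the members are steps that start from one molecule, taken from a public data set and computed anew. Of a structure only the changing bonds, and which of them have an atom in common, decide on membership; 10 non-hydrogen atoms is the largest member's size.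

The reactant is an open chain. C3 carries a formal negative charge and is bonded to two atoms: C6 by a single bond and O4 by a double bond. O4 bears one hydrogen and a formal positive charge. C6 bears one hydrogen, a methyl group, C3 and C5. C5 bears an amino group and is joined by a double bond to a carbon that carries one hydrogen and a second amino group. In the step, C3-C5 forms and C5-C6 breaks, which hands the amino-substituted vinyl unit from C6 over to C3. C3-O4 drops to a single bond and C3-C6 rises to a double bond. At the saddle point, C3, C5 and C6 form a three-membered ring, with O4 outside it. The product is a neutral open-chain diene with no formal charges: C3 now bears a hydroxyl group and C5, and the new double bond joins it to C6.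

The geometries come from B3LYP-D3(BJ)/def2-SVP; the barriers, electronic energies in the gas phase, count from the minimum at the reactant end of the path. +2.8 kcal/mol: by so much this step's barrier moves from B3LYP-D3(BJ)/def2-SVP, 16.0 kcal/mol, to ωB97M-V/def2-TZVP, 18.8 kcal/mol. Eight of ten of the 62 steps of its class computed alike show a move between +0.4 kcal/mol and +3.7 kcal/mol, with a median of +2.4 kcal/mol: this step lies inside that span. Take the barrier at B3LYP-D3(BJ)/def2-SVP of a next step computed alike and add the median of its class; the barrier at ωB97M-V/def2-TZVP should lie within 2.0 kcal/mol of that: in the class itself that held for eight of ten or more of the steps. 2.8 kcal/mol is this step's miss with nothing added, 0.4 kcal/mol its miss with the median added (16.0 kcal/mol gives 18.4 kcal/mol, against 18.8 kcal/mol at ωB97M-V/def2-TZVP); the second is within the allowance. This step belongs to the 62 steps counted.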